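`N[C:3](N)=[CH2:8].C[C:1](=O)[CH:9](C)C`

Two amino groups sit on C3 of the alkene and a doubly bonded oxygen sits on C1 of the ketone in the step `N[C:3](N)=[CH2:8].C[C:1](=O)[CH:9](C)C>>C[C:1](=O)[CH2:8][C:3](N)(N)[CH:9](C)C`. Steps of two public data sets, computed anew, with the same pattern of forming, breaking and order-changing bonds between the same elements make up its class. The alkene `N[C:3](N)=[CH2:8]` has two carbons: C3 carries both amino groups and no hydrogen, and C8, the other end of the double bond, is a methylene carbon with two hydrogens. The ketone `C[C:1](=O)[CH:9](C)C` is methyl isopropyl ketone. Its carbonyl carbon C1 carries the oxygen, a methyl group and C9. C9 is the branching carbon of the isopropyl group, directly next to the carbonyl, and it bears one hydrogen and two methyl groups. The single bond C9-C1 breaks, which parts the isopropyl group from the carbonyl carbon. C1-C8 forms and joins the carbonyl carbon to the methylene end of the alkene. C9-C3 forms and joins the isopropyl group to the carbon with the amino groups. C3-C8 drops to a single bond. The carbon-oxygen double bond stands on both sides of the reaction as drawn, and the amino groups, the methyl groups and all hydrogens stay on the atoms that carry them. At the saddle point the reacting atoms C1, C8, C3 and C9 form a ring of four atoms. In the product `C[C:1](=O)[CH2:8][C:3](N)(N)[CH:9](C)C` the two former alkene carbons stand between C1 and C9: C8 is now a methylene link that bears the acetyl group, and C3 is a saturated carbon that bears two amino groups, C8 and the isopropyl group. The geometries come from B3LYP-D3(BJ)/def2-SVP; the barriers, electronic energies in the gas phase, count from the separated molecules. At B3LYP/def2-SVP this step's barrier is 55.9 kcal/mol, at B3LYP-D3(BJ)/def2-SVP 45.7 kcal/mol: a move by -10.2 kcal/mol. Of its class 189 steps are computed alike: for them that move has a median of -7.1 kcal/mol, and eight of ten lie between -8.6 kcal/mol and -5.6 kcal/mol: this step lies under the lower end of that span. For a next step of this class computed alike: add the class's median to the barrier at B3LYP/def2-SVP and allow for 1.5 kcal/mol: in eight of ten or more of these steps the sum lay that near the barrier at B3LYP-D3(BJ)/def2-SVP. This step's own sum, 48.8 kcal/mol, misses its barrier at B3LYP-D3(BJ)/def2-SVP by 3.1 kcal/mol: more than the allowance; without the median added the miss is 10.2 kcal/mol; this step is one of the 189 steps counted.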